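In `CC(=O)OC[n:1]1[n:6][c:9](-c2ccccc2)[o:4][c:3]1=O>>CC(=O)OC[N-:1][N+:6]#[C:9]c1ccccc1.O=[C:3]=[O:4]`, the bonds that have to be broken are C9-O4 and N1-C3, and those that take on a new order are C9-N6 and C3-O4.

The step drawn here, read from left to right, is a loss of carbon dioxide from a 1,3,4-oxadiazol-2(3H)-one to a nitrile imine.

The reactant is a five-membered ring of N1, N6, C9, O4 and C3, with no formal charge on any atom. The atom labels come from the drawing and differ from the ring numbers in the name of the class. Within the ring, C3 is a carbonyl carbon: it carries an exocyclic oxygen and is joined to N1 on one side and to O4 on the other, so the ring holds a cyclic carbamate unit. C9 stands between N6 and O4, carries a phenyl group directly and is double-bonded to N6. N1 is joined to N6 by a single bond and carries an acetoxymethyl group: a methylene whose oxygen is the alcohol side of an acetate ester.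

Cutting C9-O4 and N1-C3 divides the ring into two fragments. One holds C3, O4 and the exocyclic oxygen. The other holds N1, N6 and C9, with the phenyl and acetoxymethyl groups. The nitrogen-nitrogen bond is kept, the ester side chain is the same on both sides of the arrow, and no bond forms between atoms that were apart in the reactant.

In the small fragment, C3-O4 rises to a double bond, and C3 now bears two double-bonded oxygens. In the large one, C9-N6 rises to a triple bond. N6 now bears a formal positive charge, and N1 bears a formal negative charge, with the methylene carbon and N6 as its two neighbours.

In this class one molecule passes through the saddle point; level, geometries and harmonic frequencies: B3LYP-D3(BJ)/def2-SVP; an ideal gas, 298.15 K, 1 atm; barriers count from the reactant at its lowest located minimum. From electronic to Gibbs free energy a barrier adds three changes: zero-point energy, thermal enthalpy, and entropy times minus the temperature. 51.3 kcal/mol in electronic energy, 47.2 kcal/mol in free energy: a correction of -4.1 kcal/mol. The entropy term alone comes to -1.8 kcal/mol: a single molecule keeps its translation and nearly all its rotation on the way to the saddle point. 83 reactions of the class are counted: their median correction is -5.0 kcal/mol, and four of five run from -5.7 kcal/mol to -4.2 kcal/mol; here it lies over that range. A margin of 0.8 kcal/mol around the electronic barrier less 5.0 kcal/mol took in at least four in five of these reactions: keep it for a further reaction. Here: 46.3 kcal/mol with the median correction, 47.2 kcal/mol by the calculation: 0.9 kcal/mol apart, outside the margin.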